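Two bonds have to be made and one broken in `C/[CH:7]=[N:9]\N.C[N:5](C)[C:6]#N>>C[C@@H:7]([N:9](N)[C:6]#N)[N:5](C)C`: N5-C7 and C6-N9 form, and N5-C6 breaks. Steps of two public data sets, computed anew, with the same pattern of forming, breaking and order-changing bonds between the same elements make up its class. One reactant, `C/[CH:7]=[N:9]\N`, is the hydrazone of acetaldehyde. Its C7 carries a methyl group and one hydrogen and is joined by a double bond to N9, and N9 carries an amino group. The other reactant, `C[N:5](C)[C:6]#N`, is dimethylcyanamide. Its N5 carries two methyl groups and is joined by a single bond to C6, the carbon of the cyano group, and C6 holds a triple bond to the terminal nitrogen. Neither reactant bears a formal charge, and neither contains a ring as drawn. The step is an addition of the N5-C6 single bond across the C7-N9 double bond: N5 bonds to C7, C6 bonds to N9, and C7-N9 drops to a single bond. Every hydrogen stays on its atom as drawn, and the triple bond of the cyano group and the bond from N9 to the amino nitrogen stand unchanged. At the saddle point the reacting atoms N5, C6, N9 and C7 form a ring of four atoms, whose edges are the two forming bonds, the breaking bond and C7-N9. New in the product, `C[C@@H:7]([N:9](N)[C:6]#N)[N:5](C)C`, are the bonds N5-C7 and C6-N9: C7 now bears a methyl group, a hydrogen, the dimethylamino group and N9, and N9 bears the amino group, the cyano group and C7. C7 is a stereocentre, drawn in one configuration. Electronic energies in the gas phase, barriers from the separated molecules; both levels on geometries from B3LYP-D3(BJ)/def2-SVP. Between B3LYP/def2-SVP and B3LYP-D3(BJ)/def2-SVP this step's barrier moves by -7.3 kcal/mol: from 54.5 kcal/mol to 47.2 kcal/mol. Its class, 106 steps computed alike, has a median of -6.7 kcal/mol for that change, with eight of ten from -8.1 kcal/mol to -5.1 kcal/mol: this step lies inside that span. The barrier at B3LYP/def2-SVP with the class's median added came within 1.6 kcal/mol of the barrier at B3LYP-D3(BJ)/def2-SVP in eight of ten or more of these steps: allow for as much on a next step of the class. For this step the sum is 47.8 kcal/mol and the barrier at B3LYP-D3(BJ)/def2-SVP 47.2 kcal/mol: 0.6 kcal/mol apart, within the allowance; without the median added the miss is 7.3 kcal/mol; this step is itself among the 106 steps counted.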